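`C[C@@H:6]1[CH:7]=[C:9](Cl)[O:5]1>>C/[CH:6]=[CH:7]/[C:9](Cl)=[O:5]`

`C[Si](C)(C)C[C:9]1=[CH:7][C@H:6](C)[O:5]1>>C[Si](C)(C)C[C:9](/[CH:7]=[CH:6]/C)=[O:5]`

The two reactions shown share their class: either one, taken from left to right as drawn, is a four-electron ring opening of a 2H-oxete.

The two structures differ in the group on C9: the chloro member carries a chlorine atom there, and the (trimethylsilyl)methyl member carries a (trimethylsilyl)methyl group, bonded to C9 through its methylene carbon. The left-hand side of each reaction is a four-membered ring of O5, C6, C7 and C9, with its double bond between C9 and C7. The right-hand side of each is an open chain with no ring. O5-C6 breaks, which opens the ring. C7-C6 rises to a double bond, O5-C9 rises to a double bond, and C9-C7 drops to a single bond. The right-hand side of the chloro member is an acyl chloride, and that of the (trimethylsilyl)methyl member is a ketone. On both sides the changed group stands on C9, an atom whose bonds change: C9 is one end of O5-C9 and of C9-C7. The broken bond lies further off: O5, one of its two atoms, is a neighbour of C9, and C6, the other, is a neighbour of C7.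

The four numbers rest on the structures optimised in the gas phase; either member's reaction energy is a difference between the reactant and the product, each at its lowest located minimum: right-hand side less left-hand side; a difference of 1.0 kcal/mol or less is too close to call; above that, the lower reaction energy is the more negative or less positive one; only the medium changes; the reaction energies stay electronic and at B3LYP-D3(BJ)/def2-SVP. In the gas phase the reaction energy of the chloro member is -39.1 kcal/mol and that of the (trimethylsilyl)methyl member -28.2 kcal/mol: the chloro member is lower in reaction energy by 10.9 kcal/mol. In a conductor-like polarizable continuum model of acetonitrile, -40.5 kcal/mol is computed as the reaction energy of the chloro member, -30.3 kcal/mol as that of the (trimethylsilyl)methyl member; the chloro member's reaction energy is the lower of the two, by 10.2 kcal/mol. Run the (trimethylsilyl)methyl member's reaction forwards and the chloro member's backwards, on paper: the energy of that exchange is the (trimethylsilyl)methyl member's reaction energy less the chloro member's. On going from the gas phase to the conductor-like model of acetonitrile the reaction energy of the chloro member shifts by -1.4 kcal/mol, the one of the (trimethylsilyl)methyl member by -2.1 kcal/mol; the difference between the two changes by 0.7 kcal/mol, from +10.9 kcal/mol to +10.2 kcal/mol. For this class the count runs over 368 pairs, which draw on 264 reactions: 0.6 kcal/mol is the median size of a difference's change, 1.0 kcal/mol that of a reaction energy's shift; in eight pairs out of ten the change is 1.1 kcal/mol or less; a lower member can be named in the gas phase in 303 pairs: in the conductor-like model of acetonitrile the same member is lower in 289, the other in none, and the call is too close in 14; that count includes this pair. For a pair of the class that was not counted, the difference in the conductor-like model of acetonitrile can be put equal to the one in the gas phase, a rule that is off by 1.1 kcal/mol or less eight times out of ten; in 289 of the 303 ranked pairs the lower member stays the same; one reaction energy alone shifts by 1.0 kcal/mol in the median, more than the 0.6 kcal/mol of a difference but short of double; agreement between the two settings is counted; the accuracy of the continuum model is a separate matter. This pair's own difference changes by 0.7 kcal/mol between the two settings, within the rule's 1.1 kcal/mol; in the gas phase as in the conductor-like model of acetonitrile, the lower reaction energy belongs to the chloro member.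

How often such an estimate holds was counted on some computed cases of the class; for further cases it may hold less often.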